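`[CH2:8]=[NH+:4][CH2-:2].CC/[CH:7]=[CH:9]/C>>CC[C@H:7]1[CH2:2][NH:4][CH2:8][C@@H:9]1C`

`[CH2:8]=[NH+:4][CH2-:2].C/[CH:9]=[CH:7]/CO>>C[C@H:9]1[CH2:8][NH:4][CH2:2][C@@H:7]1CO`

The two reactions shown share their class: either one, taken from left to right as drawn, is a 1,3-dipolar cycloaddition of an azomethine ylide to an alkene.

One swap separates the two: the group on C7 is ethyl in the ethyl member and hydroxymethyl in the hydroxymethyl member. Left-hand side, both members: the azomethine ylide, a chain C8, N4, C2 with the formal plus on N4 and the formal minus on C2, and an alkene with the double bond C9-C7, a methyl on C9 and the varied group on C7. Right-hand side, both members: one ring of five atoms, C7, C2, N4, C8, C9, with N4 a neutral ring nitrogen carrying its hydrogen. Two new bonds: C8-C9 and C2-C7. No connection between labelled atoms is gone: C8-N4 drops to a single bond, and so does C9-C7. The varied group sits directly on C7 on both sides, an atom with a new bond. Its methylene carbon is bonded to C7 in both members, and the end beyond that carbon is what differs: methyl in the ethyl member, hydroxyl in the hydroxymethyl member.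

The reaction energies compared are electronic ones, for the gas phase; a reaction energy is, for both members, the difference between the separate, relaxed molecules of the two sides, left-hand side subtracted from right-hand side; structures are not part of the comparison: reactants and products are those optimised at B3LYP-D3(BJ)/def2-SVP for both levels; lower means more negative or less positive, and a lower member is named only where the two differ by more than 1.0 kcal/mol.

The ethyl member has a reaction energy of -64.8 kcal/mol at B3LYP-D3(BJ)/def2-SVP, the hydroxymethyl member one of -70.0 kcal/mol; the two differ by 5.2 kcal/mol, with the hydroxymethyl member the lower.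

At B3LYP-D3(BJ)/def2-TZVP, -58.9 kcal/mol is computed as the reaction energy of the ethyl member, -62.9 kcal/mol as that of the hydroxymethyl member: the hydroxymethyl member is lower in reaction energy by 4.0 kcal/mol.

Subtracting the ethyl member's reaction energy from the hydroxymethyl member's gives the energy of a formal exchange: the hydroxymethyl member's reaction forwards, the ethyl member's backwards.

The ethyl member's reaction energy shifts by +5.9 kcal/mol between B3LYP-D3(BJ)/def2-SVP and B3LYP-D3(BJ)/def2-TZVP; the hydroxymethyl member's shifts by +7.1 kcal/mol; the difference between the two changes by 1.2 kcal/mol, from -5.2 kcal/mol to -4.0 kcal/mol.

The count for this class covers 603 pairs built from 487 reactions: a reaction energy shifts by 6.9 kcal/mol in the median, a difference by 0.5 kcal/mol (sizes only); eight in ten differences change by 1.1 kcal/mol at most; a lower member is named at B3LYP-D3(BJ)/def2-SVP in 488 pairs; at B3LYP-D3(BJ)/def2-TZVP that member stays lower in 441, gives way in none, and the call is too close in 47; this pair is one of the pairs counted for the class.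

If a further pair from the class is to be judged, no correction is applied: the difference at B3LYP-D3(BJ)/def2-SVP is taken over at B3LYP-D3(BJ)/def2-TZVP, and eight times out of ten that misses by 1.1 kcal/mol or less; in 441 of the 488 ranked pairs the lower member stays the same; a difference changes by 0.5 kcal/mol in the median, a reaction energy on its own shifts by 6.9 kcal/mol: at least twice as much; what is measured is the change of level, not the error of either level.

For this pair the rule is off by 1.2 kcal/mol, a miss outside the 1.1 kcal/mol that covers eight pairs in ten; the hydroxymethyl member stays the lower member, at B3LYP-D3(BJ)/def2-SVP and at B3LYP-D3(BJ)/def2-TZVP.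

How often such an estimate holds was counted on some computed cases of the class; for further cases it may hold less often.

On the same geometries the more reliable ωB97M-V/def2-TZVP gives reaction energies of -71.5 kcal/mol for the ethyl member and -75.5 kcal/mol for the hydroxymethyl member.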